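Study notes, one step. What the forecaster could see: the two structures, the bonds that change, the level, the medium and what was being asked. What it could not see: any number from the calculation.

The step as drawn: `O=c1o[c:5](C(F)(F)F)[cH:6][cH:3][cH:4]1.C[C:8]#[CH:1]>>C[C:8]1=[CH:1][C@:5]2(C(F)(F)F)OC(=O)[C@H:4]1[CH:3]=[CH:6]2`. The step drawn here, read from left to right, is a Diels-Alder reaction of a 2-pyrone with an alkyne. Partner A is `O=c1[cH:4][cH:3][cH:6][c:5](C(F)(F)F)o1`, which bears C3, C4, C5 and C6, and partner B is `[CH:1]#[C:8]C`, which bears C1 and C8.

Reading the structures by hand. Partner A is a six-membered ring. The ring oxygen sits between the carbonyl carbon and C5, and the ring then runs C5, C6, C3, C4 back to the carbonyl carbon. C5 carries the trifluoromethyl group, and C4 carries a hydrogen. In partner B, C8 carries the methyl group and C1 is the terminal carbon with its hydrogen. Two bonds form, C4-C8 and C5-C1. In the product as drawn, C8-C1 is a double bond, C3-C6 is a double bond, and the ring oxygen and the carbonyl carbon remain as a bridge between C5 and C4.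

From here the forecaster went on alone. The forecaster thought of the ring as electron-poor, with the carbonyl group and the trifluoromethyl group both pulling on it. It expected partner B to act as a mild donor through its methyl group. The forecaster reasoned that C1 would be the more nucleophilic end and that C5 would be the more electrophilic end. It expected C5-C1 to be the shorter forming bond at the transition state, even with the trifluoromethyl group on C5. The forecaster argued that C1 would approach with little cost as an unsubstituted terminus. It reasoned that the methyl group on C8 would be slightly in the way and that the electronic drive at C4-C8 would be weaker, so it expected C4-C8 to be the longer one. On the energy side, the forecaster reasoned that alkynes would be poor partners here and that the ring of partner A would have to pay to enter the bicyclic frame. Both costs should push the barrier up. The forecaster judged that the geometry would lie roughly midway between reactants and product, a central transition state.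

Now the calculation, starting with the geometry. The optimised saddle point has C4-C8 measuring 2.37 Å at the transition state. The forecast of 2.40 Å for C4-C8 was 0.03 Å too long, which counts as a hit. The other new bond appears as C5-C1 measuring 2.11 Å. The forecast of 2.15 Å for C5-C1 was 0.04 Å too long, which counts as a hit. For scale, the path closes with C4-C8 measuring 1.53 Å at the product end of the path and C5-C1 measuring 1.52 Å.

Energies next, with the convention in one place: barriers are counted from the separated molecules; unless something else is named they are given in electronic energy, in the gas phase, at PBE0-D3(BJ)/def2-TZVP//B3LYP-D3(BJ)/def2-SVP. Some bookkeeping at the saddle point comes before the headline figure, with each partner pulled out in its distorted shape. The 21.7 kcal/mol of electronic energy to distort partner A, the 13.5 kcal/mol of electronic energy to distort partner B and the electronic interaction energy of -17.1 kcal/mol between them add up to the barrier of 18.1 kcal/mol in electronic energy above the separated molecules at B3LYP-D3(BJ)/def2-SVP in the gas phase. The headline figure is a barrier of 18.3 kcal/mol in electronic energy above the separated molecules at PBE0-D3(BJ)/def2-TZVP//B3LYP-D3(BJ)/def2-SVP in the gas phase. The blind forecast of 27.0 kcal/mol for the barrier in electronic energy above the separated molecules at PBE0-D3(BJ)/def2-TZVP//B3LYP-D3(BJ)/def2-SVP in the gas phase was 8.7 kcal/mol too high. For the whole step, the calculation has a -43.4 kcal/mol reaction energy in electronic energy between the separate, relaxed molecules of the two sides at PBE0-D3(BJ)/def2-TZVP//B3LYP-D3(BJ)/def2-SVP in the gas phase.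

Which orbital pair lies closer in energy between the two partners? The gap from the HOMO of partner A to the LUMO of partner B at B3LYP-D3(BJ)/def2-SVP, 8.5 eV, is larger than the gap from the HOMO of partner B to the LUMO of partner A at B3LYP-D3(BJ)/def2-SVP, 4.8 eV.

Final question: how far has the bonding moved at the saddle point? For this, bond orders are Wiberg bond orders in the IAO basis and charges are IAO charges, at B3LYP-D3(BJ)/def2-SVP. The new bonds carry C4-C8 with a bond order of 0.27 at the transition state and C5-C1 with a bond order of 0.39. Around the ring the calculation has C3-C6 with a bond order of 1.45, C4-C3 with a bond order of 1.42 and C6-C5 with a bond order of 1.33. The old triple bond of partner B stands as C8-C1 with a bond order of 2.43. C4-C8 has made 28% of its change in bond order, and C5-C1 has made 39% of its change in bond order. On average the two forming bonds stand at 34% of their change in bond order. The blind forecast that the transition state would be central does not hold: the saddle point is early.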